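Look at the reaction as drawn: `CC(C)[CH:3]=[O+:4][BH-:9](C)C>>CC(C)[CH2:3][O:4][B:9](C)C`. Two bonds are at stake: H9-C3 forms and B9-H9 breaks.

As drawn, from left to right, this step is a hydride shift from boron to carbon in the Lewis adduct of a borane and a carbonyl compound.

What else can you read off the drawings? On the left, B9 has four neighbours: two methyl groups, H9 and O4. It bears a formal negative charge, and O4 bears a formal positive one. C3 is joined to O4 by a double bond, and it carries one hydrogen and an isopropyl group. On the right, both formal charges are gone. C3-O4 drops to a single bond, C3 now carries the former H9 as a second hydrogen, and B9 has three neighbours: two methyl groups and O4. O4 remains the link between C3 and B9 on both sides.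

Three questions are open. How high is the saddle point that H9 has to pass? From which point do you count that height? And how far does the number move when you change the method?

One convention covers the energies: what follows is electronic energy at ωB97M-V/def2-TZVP on geometries from B3LYP-D3(BJ)/def2-SVP in the gas phase wherever nothing else is named, with each barrier counted from the reactant at its lowest located minimum. So how high is it? For this step, the calculation gives a barrier of 10.6 kcal/mol in electronic energy above the reactant at its lowest located minimum at ωB97M-V/def2-TZVP//B3LYP-D3(BJ)/def2-SVP in the gas phase.

Now the starting point. The path has a reactant end of its own, and the minimum there is a zero you can count from. The same saddle point carries a barrier of 10.1 kcal/mol in electronic energy above the minimum at the reactant end of the path at ωB97M-V/def2-TZVP//B3LYP-D3(BJ)/def2-SVP in the gas phase. Keep both numbers attached to their zeros.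

Next, the method. What happens when the structures stay put and only the energy calculation changes? Keeping the structures of the saddle point and of the minima on both sides as B3LYP-D3(BJ)/def2-SVP gave them, the barrier in electronic energy above the reactant at its lowest located minimum in the gas phase is 11.5 kcal/mol at B3LYP-D3(BJ)/def2-SVP, 11.1 kcal/mol at B3LYP-D3(BJ)/def2-TZVP, 10.9 kcal/mol at M06-2X/def2-TZVP, 10.7 kcal/mol at ωB97X-D/6-311+G(d,p) and 10.6 kcal/mol at ωB97M-V/def2-TZVP.

Take the shifts one at a time, beginning with the one that keeps the functional. In electronic energy in the gas phase, the change from B3LYP-D3(BJ)/def2-SVP to B3LYP-D3(BJ)/def2-TZVP//B3LYP-D3(BJ)/def2-SVP moves the barrier, counted from the reactant at its lowest located minimum, by 0.4 kcal/mol, which counts as about the same. Now change the functional as well. In electronic energy in the gas phase, the change from B3LYP-D3(BJ)/def2-SVP to M06-2X/def2-TZVP//B3LYP-D3(BJ)/def2-SVP moves the barrier, counted from the reactant at its lowest located minimum, by 0.6 kcal/mol, which counts as about the same. One more change of functional and basis set remains. In electronic energy in the gas phase, the change from B3LYP-D3(BJ)/def2-SVP to ωB97X-D/6-311+G(d,p)//B3LYP-D3(BJ)/def2-SVP moves the barrier, counted from the reactant at its lowest located minimum, by 0.8 kcal/mol, which counts as about the same.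

Where does the step lead, once H9 has reached C3? The step has a reaction energy of -46.6 kcal/mol in electronic energy between the minima at the two ends of the path at ωB97M-V/def2-TZVP//B3LYP-D3(BJ)/def2-SVP in the gas phase. The path shows a reaction energy of -46.7 kcal/mol in electronic energy between the minima at the two ends of the path at B3LYP-D3(BJ)/def2-SVP in the gas phase.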